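In `CCC(=O)[C:7]1=[CH:9][CH2:3][C:1](=O)[O:5][C@H:4]1C>>CCC(=O)/[C:7]([CH:9]=[CH2:3])=[CH:4]/C.O=[C:1]=[O:5]`, the ring on the left has six atoms: C1, C3, C9, C7, C4 and O5. C1 carries a carbonyl oxygen and is bonded to the ring oxygen O5. C3 is a methylene group between C1 and the alkene carbon C9. C4 carries a methyl group and a hydrogen and is bonded to C7, which bears a ketone carbonyl with an ethyl group on it. Two bonds must break, C3-C1 and C4-O5, and C1 leaves with both of its oxygens as carbon dioxide. In the open chain that remains, C3-C9 rises to a double bond, C7-C4 rises to a double bond and C9-C7 drops to a single bond. O5-C1 rises to a double bond in the carbon dioxide. The step drawn here, read from left to right, is a retro-hetero-Diels-Alder loss of carbon dioxide from a 3,6-dihydro-2-pyranone to a diene.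

The saddle point and the minima on both sides were optimised at B3LYP-D3(BJ)/def2-SVP, and every other level here is a single point on those geometries. How high is the barrier at the level of the geometries? What do the other levels give for this saddle point, and how far does each one stand from the level of the geometries? The level is B3LYP-D3(BJ)/def2-SVP in the gas phase and the energies are given in electronic energy, unless something else is named; a barrier is counted from the reactant at its lowest located minimum.

The calculation gives a 43.4 kcal/mol barrier in electronic energy above the reactant at its lowest located minimum at B3LYP-D3(BJ)/def2-SVP in the gas phase on the level of the geometries themselves. The first single point yields a 52.5 kcal/mol barrier in electronic energy above the reactant at its lowest located minimum at M06-2X/6-31G(d)//B3LYP-D3(BJ)/def2-SVP in the gas phase. The second yields a 46.4 kcal/mol barrier in electronic energy above the reactant at its lowest located minimum at PBE0-D3(BJ)/def2-TZVP//B3LYP-D3(BJ)/def2-SVP in the gas phase. The third yields a 51.2 kcal/mol barrier in electronic energy above the reactant at its lowest located minimum at ωB97X-D/def2-SVP//B3LYP-D3(BJ)/def2-SVP in the gas phase.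

Now the reaction energies, in the same order of levels. The starting entry is a reaction energy of 8.1 kcal/mol in electronic energy between the separate, relaxed molecules of the two sides at B3LYP-D3(BJ)/def2-SVP in the gas phase. The first single point comes to a reaction energy of 13.1 kcal/mol in electronic energy between the separate, relaxed molecules of the two sides at M06-2X/6-31G(d)//B3LYP-D3(BJ)/def2-SVP in the gas phase. The second comes to a reaction energy of 10.0 kcal/mol in electronic energy between the separate, relaxed molecules of the two sides at PBE0-D3(BJ)/def2-TZVP//B3LYP-D3(BJ)/def2-SVP in the gas phase. The third comes to a reaction energy of 10.9 kcal/mol in electronic energy between the separate, relaxed molecules of the two sides at ωB97X-D/def2-SVP//B3LYP-D3(BJ)/def2-SVP in the gas phase.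

What remains is the distance of each barrier from the level of the geometries. For the first single point, going from B3LYP-D3(BJ)/def2-SVP to M06-2X/6-31G(d)//B3LYP-D3(BJ)/def2-SVP, in electronic energy in the gas phase, raises the barrier, counted from the reactant at its lowest located minimum, by 9.0 kcal/mol. For the second, going from B3LYP-D3(BJ)/def2-SVP to PBE0-D3(BJ)/def2-TZVP//B3LYP-D3(BJ)/def2-SVP, in electronic energy in the gas phase, raises the barrier, counted from the reactant at its lowest located minimum, by 3.0 kcal/mol. For the third, going from B3LYP-D3(BJ)/def2-SVP to ωB97X-D/def2-SVP//B3LYP-D3(BJ)/def2-SVP, in electronic energy in the gas phase, raises the barrier, counted from the reactant at its lowest located minimum, by 7.7 kcal/mol.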